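`O=[N+]([O-])/[CH:8]=[CH:7]/[CH:9]=[CH2:3].C1CC1[CH:4]=[O:1]>>O=[N+]([O-])[C@@H:8]1[CH:7]=[CH:9][CH2:3][C@@H:4](C2CC2)[O:1]1` As drawn, a nitro-substituted butadiene and cyclopropanecarbaldehyde join into a six-membered ring that holds one oxygen atom; C3-C4 forms and C8-O1 forms. Is the diene carbon that bears the nitro group the atom whose charge turns positive by the largest amount on the way to the transition state?

In the naming used below, partner A is `[CH2:3]=[CH:9]/[CH:7]=[CH:8]/[N+](=O)[O-]`, which bears C3, C7, C8 and C9, and partner B is `[O:1]=[CH:4]C1CC1`, which bears O1 and C4. For the nitrodiene and the aldehyde, where the path begins, the two partners lie side by side in one complex.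

Atom by atom, the IAO charge, at B3LYP-D3(BJ)/def2-SVP, in e at the reactant end of the path, then at the transition state, then at the product end: C3 -0.25, -0.28, -0.26; C9 -0.13, -0.08, -0.12; C7 -0.08, -0.17, -0.19; C8 -0.10, 0.05, 0.14; C4 0.27, 0.16, 0.10; O1 -0.39, -0.42, -0.37.

C8 is the end of the diene chain to which the nitro group is attached, and in the ring of the product it sits between that nitro group and the ring oxygen; on the way to the transition state C8 has become more positive by 0.15 e: the largest such shift among the labelled atoms. Most of the shift in charge on the labelled atoms is done by the transition state.

Once more in the order reactant end of the path, transition state, product end, the bonds that change have these Wiberg orders (IAO basis, at B3LYP-D3(BJ)/def2-SVP): C3-C4 0.00, 0.47, 0.99; C8-O1 0.00, 0.40, 1.05; C9-C7 1.11, 1.44, 1.90; C3-C9 1.89, 1.41, 1.03; C7-C8 1.79, 1.40, 1.01; C4-O1 1.89, 1.39, 0.90.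

A synchronicity of 1 would mean that the bonds that form or break (C3-C4 and C8-O1) have all gone through the same share of their change in bond order at the transition state; it is 0.89, and the bonds that only change their order are not counted in it. The reacting atoms form a ring of six atoms at the exo transition state, into which the carbon chain of partner A and the carbonyl group of partner B must each be brought; to reach its shape at the transition state partner A needs 28.7 kcal/mol of electronic energy and partner B 17.3 kcal/mol at B3LYP-D3(BJ)/def2-SVP in the gas phase: the larger part of the distortion is partner A's. Across the forming bonds C3-C4 and C8-O1 the calculation finds an electronic interaction energy of -18.1 kcal/mol between the two distorted partners at the transition state at B3LYP-D3(BJ)/def2-SVP in the gas phase. At C8 two of the changing bonds end, the new bond to the carbonyl oxygen and the bond to the neighbouring diene carbon. Added up over the changing bonds that end at one atom, the Wiberg orders at the reactant end of the path, at the transition state and at the product end come to: C8 (C8-O1 and C7-C8): 1.79, 1.80, 2.06, at the transition state neither lowest nor highest by as much as 0.10.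

For the ring closure through C3-C4 and C8-O1 the computed result is a 32.0 kcal/mol barrier in electronic energy above the separated molecules at ωB97M-V/def2-TZVP//B3LYP-D3(BJ)/def2-SVP in the gas phase.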